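I have one drawing in front of me: `CC/[N:5]=[C:8](\C)[N:3](C)[C:7](C)=O>>CC[N:5](/[C:8](C)=[N:3]/C)[C:7](C)=O`.

The forecaster judged the two ends to be nearly the same molecule. It reasoned that the only difference would be which nitrogen bears the methyl group and which the ethyl group.

I stop there and read the drawing for myself. On the left, N5 carries the ethyl group and is double-bonded to C8. C8 carries a methyl group and a single bond to N3. N3 carries a methyl group and the carbonyl carbon C7. C7 carries its oxygen and a methyl group of its own. On the right, C7 is bonded to N5, and N3 is double-bonded to C8. The ethyl group stays on N5. The methyl group stays on N3. Four bonds change, and I write them down one by one. C7-N5 forms. C7-N3 breaks. N3-C8 rises to a double bond. C8-N5 drops to a single bond.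

The step drawn here, read from left to right, is a 1,3-shift of an acyl group between the two nitrogens of an amidine.

Now back to the forecaster's line of thought. The forecaster expected the lone pair on N5 to attack C7 as C7-N3 stretched. It reasoned that making and breaking would be tightly coupled at C7. With the two ends so alike, the transition state should sit midway. C7 should stand about as far from N3 as from N5. The forecaster pictured N3, C8, N5 and C7 closing into a ring. It argued that overlap between the attacking lone pair and the carbonyl would be poor inside that ring. Both partial bonds should therefore be long. On the energy, the forecaster reasoned that the ring would cost a good deal. It reasoned that N3 would lose its link to the carbonyl before N5 had gained one. It argued that a good nucleophile at N5 would hold the cost in check. The forecaster concluded that the transition state would be central, with two nearly equal long partial bonds. It guessed one value for both of those bonds and one value for the barrier.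

That is the forecast. I leave it there and turn to the calculation, one item at a time.

I want a real saddle point before anything else. The calculation gives a single imaginary frequency of 261i cm-1. Good. I accept that and move on.

I begin with the bond to N5. The finished bond stands as C7-N5 at 1.40 Å at the product end of the path. The transition state has C7-N5 at 1.75 Å at the transition state. The forecast of 1.82 Å for C7-N5 is 0.07 Å longer than the calculated value and counts as a hit.

Now the bond to N3. The intact bond stands as C7-N3 at 1.41 Å at the reactant end of the path. The transition state has C7-N3 at 1.67 Å at the transition state. The forecast of 1.82 Å for C7-N3 is 0.15 Å longer than the calculated value and counts as a hit.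

I set the two side by side. C7-N5 at the transition state, 1.75 Å, is longer than C7-N3, 1.67 Å. The motion over the saddle point is worth a look too. Of the stretching of the two forming and breaking bonds in the imaginary mode, C7-N5 makes up 62%.

Next I need heights. Energies are given in electronic energy at ωB97M-V/def2-TZVP//B3LYP-D3(BJ)/def2-SVP in the gas phase, unless something else is named, and a barrier is counted from the minimum at the reactant end of the path. Across the step I get a reaction energy in electronic energy between the minima at the two ends of the path at ωB97M-V/def2-TZVP//B3LYP-D3(BJ)/def2-SVP in the gas phase that comes to -0.5 kcal/mol. The climb comes out as a barrier of 30.1 kcal/mol in electronic energy above the minimum at the reactant end of the path at ωB97M-V/def2-TZVP//B3LYP-D3(BJ)/def2-SVP in the gas phase. The blind forecast of 28.0 kcal/mol for the barrier in electronic energy above the minimum at the reactant end of the path at ωB97M-V/def2-TZVP//B3LYP-D3(BJ)/def2-SVP in the gas phase lies 2.1 kcal/mol under the calculated value.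

One question is left: how far has each bond come at the top? By bond order is meant the Wiberg bond order in the IAO basis, by charge the IAO charge, at B3LYP-D3(BJ)/def2-SVP. Charges are my quick look, atom by atom. C7 carries a charge of 0.43 e on C7 at the reactant end of the path and a charge of 0.45 e on C7 at the transition state. N3 carries a charge of -0.18 e on N3 at the reactant end of the path and a charge of -0.22 e on N3 at the transition state. N5 carries a charge of -0.33 e on N5 at the reactant end of the path and a charge of -0.25 e on N5 at the transition state.

Bond orders next. The two bonds to the carbonyl carbon stand at a C7-N5 bond order of 0.56 and a C7-N3 bond order of 0.64. The two bonds to the central amidine carbon stand at an N3-C8 bond order of 1.40 and a C8-N5 bond order of 1.44. I turn the first pair into progress. C7-N5 has made 49% of its change in bond order. C7-N3 has made 44% of its change in bond order. On average the two forming and breaking bonds stand at 46% of their change in bond order. One more figure belongs here, a synchronicity of 0.94 at the transition state. The blind forecast that the transition state would be central holds: the saddle point is central.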